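Question: for the fragmentation `C=[C:9]([NH:4]C)[C@@:7](C)(N)[C:5]#N>>C=[C:9]=[C:7](C)N.C[NH:4][C:5]#N`, how high is the barrier, how long are the two breaking bonds at the saddle point, and where between the two sides does that saddle point stand?

The forecaster could see the drawn structures, the list of bonds that change, and the method and medium to be used. It could see no energy, no length and no bond order. The structures themselves say this much. In the reactant `C=[C:9]([NH:4]C)[C@@:7](C)(N)[C:5]#N`, C9 bears the methylamino nitrogen N4 and is bonded to C7, and C7 bears a methyl group, an amino group and the cyano carbon C5. On the product side stand two molecules, `C=[C:9]=[C:7](C)N` and `C[NH:4][C:5]#N`. Between the two pictures N4-C5 forms, C7-C5 breaks, N4-C9 breaks, and C7-C9 rises to a double bond. The reacting atoms N4, C9, C7 and C5 make up a ring of four atoms at the transition state.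

The forecaster reasoned that a four-membered transition state would be electronically unfavourable. It reasoned that two strong single bonds would have to be given up, and it thought that one of them, to a vinylic carbon, would also carry enamine conjugation. The forecaster expected some relief from the amino group on C7, which it thought could support cationic character at that carbon. It thought too that the cyano carbon could accept the lone pair of N4. On balance a high barrier was expected. The forecaster judged that the products would lie above the reactant in energy, and it concluded that the transition state should be late. The forecaster pictured the cyano group swinging over from C7 to N4, and it expected C7-C5 to be strongly stretched. It expected N4-C9 to be substantially broken as well, since N4 should need its lone pair for C5.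

The energies are electronic energies at B3LYP-D3/TZVP in the gas phase, each side as the set optimised it, each molecule on its own: the energies and the saddle point come from the RGD1 data set, which assigned the saddle point to this reaction with a trained classifier and reports no path followed from it at a DFT level. Ours are the bond orders (Wiberg, IAO basis) and the IAO charges, at B3LYP-D3(BJ)/def2-SVP on the set's geometries.

The geometry of the saddle point comes before the energies. Along the bond that holds the cyano group, the optimised structure has a C7-C5 distance of 1.73 Å at the transition state. On this length, the forecast of 2.30 Å for C7-C5 was 0.57 Å too long. The other breaking bond shows an N4-C9 distance of 2.12 Å. The forecast of 2.10 Å for N4-C9 was 0.02 Å too short, which counts as a hit. The forming bond stands at an N4-C5 distance of 1.48 Å.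

The bond orders tell how much of each change is present in this one picture. For the breaking pair, the bond order of C7-C5 at the transition state, 0.62, is larger than that of N4-C9, 0.37. Expressed as shares of the whole change, N4-C5 has made 73% of its change in bond order at the transition state, C7-C5 has made 38% of its change in bond order, and N4-C9 has made 68% of its change in bond order. At the transition state, C7-C5 is less advanced than N4-C5, and at the transition state, C7-C5 is less advanced than N4-C9. On average the three forming and breaking bonds stand at 60% of their change in bond order at the transition state. As to the position of the saddle point between the two sides, the blind forecast that the transition state would be late does not hold: this is a central transition state.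

Now the energies. For the step as written the calculation finds a reaction energy of 32.5 kcal/mol. The back reaction has a reverse barrier of 54.9 kcal/mol above the separate products. In the forward direction the computed value is a barrier of 87.4 kcal/mol above the reactant. Regarding this height, the blind forecast of 85.0 kcal/mol for the barrier was 2.4 kcal/mol too low.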